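Question: for the fragmentation `ON[CH2:8][O:9][CH2:5][CH3:1]>>ON[CH:8]=[O:9].[CH2:1]=[CH2:5].[H][H]`, what would be forecast from the structures alone for the barrier, for the lengths of H8-H1 and C8-H8 at the transition state and for the position of that transition state, and what does the calculation give?

The forecaster thought of a cyclic fragmentation over six centres that sends out dihydrogen from a saturated framework. The forecaster reasoned that two strong bonds from carbon to hydrogen would have to be given up for a single bond between the two hydrogens, and that the carbon-oxygen bond of the ether would be given up as well. It reasoned that the two hydrogens would have to come close to each other while still held by their carbons, and that they should give up bonding before the new bond could pay for it. The forecaster expected some help from the nitrogen on C8, whose lone pair should support the growing carbonyl character at C8 and ease the departure of H8 as a hydride-like partner. The forecaster thought that O9 would push in the same direction. The ethyl side was expected to bring no such help. On balance the forecaster expected a very large barrier. For the geometry, the forecaster pictured the new bond between the hydrogens as already short and the bond from C8 to H8 as clearly stretched. The forecaster judged that making and breaking would be balanced across the six centres, so that the transition state should be central.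

Now the structures themselves. The reactant `[CH3:1][CH2:5][O:9][CH2:8]NO` carries an ethoxy group and a hydroxylamino group on C8. Three bonds break: C1-H1 breaks, C5-O9 breaks and C8-H8 breaks. One bond forms, H8-H1. C5-C1 rises to a double bond and C8-O9 rises to a double bond. The products are `[O:9]=[CH:8]NO`, `[CH2:1]=[CH2:5]` and `[H][H]`. The reacting atoms H8, C8, O9, C5, C1 and H1 close a ring of six atoms at the transition state.

In the starting geometry the calculation gives C1-H1 measuring 1.10 Å at the reactant end of the path, C5-O9 measuring 1.42 Å and C8-H8 measuring 1.11 Å. The saddle point shows H8-H1 at 0.95 Å and C1-H1 at 1.43 Å and C5-O9 at 2.11 Å and C8-H8 at 1.49 Å at the transition state. At the far end the calculation gives H8-H1 measuring 0.76 Å at the product end of the path.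

How far has each bond gone at that point? For what comes next, charges are IAO charges and bond orders are Wiberg bond orders in the IAO basis, at B3LYP-D3(BJ)/def2-SVP. The calculation finds that H8-H1 has made 46% of its change in bond order at the transition state, and that C5-O9 has made 67% of its change in bond order. For the two bonds from carbon to hydrogen, C1-H1 has made 57% of its change in bond order and C8-H8 has made 59% of its change in bond order. By the calculation, C5-O9 is further along than H8-H1 at the transition state. The two bonds that turn double show a bond order of 1.51 for C5-C1 at the transition state and a bond order of 1.49 for C8-O9. Over the whole set, on average the four forming and breaking bonds stand at 57% of their change in bond order. The calculation also gives a synchronicity of 0.93 at the transition state, and along the path the bonds change in one stage.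

On the hydrogen that leaves C8, the calculation gives 0.11 e on H8 at the reactant end of the path and then -0.01 e on H8 at the transition state. C8 itself carries 0.07 e on C8 at the reactant end of the path and then 0.22 e on C8 at the transition state.

The energies come next, and for them the level is ωB97M-V/def2-TZVP//B3LYP-D3(BJ)/def2-SVP in the gas phase and the energies are given in electronic energy, unless something else is named; a barrier is counted from the minimum at the reactant end of the path. The calculation gives a barrier of 75.9 kcal/mol in electronic energy above the minimum at the reactant end of the path at ωB97M-V/def2-TZVP//B3LYP-D3(BJ)/def2-SVP in the gas phase. For the whole step it gives a reaction energy of 27.5 kcal/mol in electronic energy between the minima at the two ends of the path at ωB97M-V/def2-TZVP//B3LYP-D3(BJ)/def2-SVP in the gas phase. Across the functionals, the same saddle point gives a barrier in electronic energy above the minimum at the reactant end of the path in the gas phase of 69.1 kcal/mol at B3LYP-D3(BJ)/def2-SVP, 78.0 kcal/mol at M06-2X/def2-TZVP and 75.9 kcal/mol at ωB97M-V/def2-TZVP.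

The verdicts go guess by guess. On the height of the climb, the blind forecast of 78.0 kcal/mol for the barrier in electronic energy above the minimum at the reactant end of the path at ωB97M-V/def2-TZVP//B3LYP-D3(BJ)/def2-SVP in the gas phase came out 2.1 kcal/mol too high. On the new bond, the blind forecast of 1.05 Å for H8-H1 at the transition state came out 0.10 Å too long, which counts as a hit. On the bond that releases H8, the forecast of 1.45 Å for C8-H8 came out 0.04 Å too short, which counts as a hit. On where the saddle point lies, the blind forecast that the transition state would be central holds: the transition state is central.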